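Before any number, what do the drawn structures say? In the reactant `O=C(C(F)(F)F)[CH2:6]/[CH:3]=[CH:4]\[CH:9]=[CH2:8]`, C6 is a saturated carbon that carries H6. On one side C6 is bonded to a carbonyl carbon, and that carbon bears a trifluoromethyl group. On the other side C6 is bonded to C3, the start of a chain of four unsaturated carbons that ends in the methylene carbon C8. In the product `O=C(C(F)(F)F)/[CH:6]=[CH:3]/[CH:4]=[CH:9]\[CH3:8]`, the former H6 stands on C8, which has become a methyl carbon, and the two double bonds have each moved one place toward the carbonyl group.

Which bonds have to change for that? H6-C6 breaks and H6-C8 forms. C6-C3 rises to a double bond and C4-C9 rises to a double bond, while C3-C4 drops to a single bond and C9-C8 drops to a single bond. The hydrogen passes from one end of the five-carbon chain to the other, and at the saddle point the carbonyl group is s-cis to the forming C6-C3 double bond.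

What has to be fixed before an energy means anything? The convention is this: unless something else is named, an energy here is an electronic energy at B3LYP-D3(BJ)/def2-SVP in the gas phase, and a barrier is counted from the reactant at its lowest located minimum. The saddle point and the minima on both sides were optimised at that level alone; each of the others is a single point on those structures.

How much does the answer depend on the level that is asked? To begin with the change of method in a small basis, set against B3LYP-D3(BJ)/def2-SVP, M06-2X/6-31G(d)//B3LYP-D3(BJ)/def2-SVP raises the barrier, counted from the reactant at its lowest located minimum, by 3.3 kcal/mol, both in electronic energy in the gas phase. For the next level, set against B3LYP-D3(BJ)/def2-SVP, PBE0-D3(BJ)/def2-TZVP//B3LYP-D3(BJ)/def2-SVP lowers the barrier, counted from the reactant at its lowest located minimum, by 1.2 kcal/mol, both in electronic energy in the gas phase. As for the remaining one, set against B3LYP-D3(BJ)/def2-SVP, ωB97M-V/def2-TZVP//B3LYP-D3(BJ)/def2-SVP raises the barrier, counted from the reactant at its lowest located minimum, by 4.0 kcal/mol, both in electronic energy in the gas phase.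

How high, then, is the climb from reactant to saddle point at each level? Here the barrier in electronic energy above the reactant at its lowest located minimum in the gas phase, always with the saddle point and the minima on both sides as optimised at B3LYP-D3(BJ)/def2-SVP, comes to 29.7 kcal/mol at B3LYP-D3(BJ)/def2-SVP, 30.7 kcal/mol at B3LYP-D3(BJ)/6-31G(d), 33.0 kcal/mol at M06-2X/6-31G(d), 28.4 kcal/mol at PBE0-D3(BJ)/def2-TZVP and 33.7 kcal/mol at ωB97M-V/def2-TZVP.

And where does the product lie? At the geometry's own level the calculation finds a reaction energy in electronic energy between the separate, relaxed molecules of the two sides at B3LYP-D3(BJ)/def2-SVP in the gas phase that comes to -8.2 kcal/mol. The second level yields a reaction energy in electronic energy between the separate, relaxed molecules of the two sides at M06-2X/6-31G(d)//B3LYP-D3(BJ)/def2-SVP in the gas phase that comes to -7.1 kcal/mol. The third brings a reaction energy in electronic energy between the separate, relaxed molecules of the two sides at PBE0-D3(BJ)/def2-TZVP//B3LYP-D3(BJ)/def2-SVP in the gas phase that comes to -8.4 kcal/mol. The remaining single points leave a reaction energy in electronic energy between the separate, relaxed molecules of the two sides at ωB97M-V/def2-TZVP//B3LYP-D3(BJ)/def2-SVP in the gas phase that comes to -6.2 kcal/mol.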